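Bonds to make and break in `CC(C)c1ccc([CH2:4][c:5]2[n:8][o:7][c:2](=O)[o:3]2)cc1>>CC(C)c1ccc([CH2:4][N:8]=[C:5]=[O:3])cc1.O=[C:2]=[O:7]`: C4-N8 forms, while C4-C5, N8-O7 and C2-O3 break, all in the same step. In the same step C5-O3 rises to a double bond and O7-C2 rises to a double bond. That makes one new bond, three broken ones and two that gain double-bond character.

Now the reactant as drawn, atom by atom. The ring has five members, running C5, N8, O7, C2, O3 and back to C5. C2 carries a carbonyl oxygen outside the ring, so C2 is bonded to three oxygens in all. C5 is bonded to C4, to N8 through the ring's carbon-nitrogen double bond, and to O3. C4 is a methylene carbon between C5 and a six-membered carbon ring, and the position para to it on that six-membered ring holds an isopropyl group. Neither the six-membered ring nor the isopropyl group has a bond that changes here; both come through intact.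

Follow C4 next. It starts on C5 and ends on N8, the ring neighbour of C5. C4-C5 breaks, C4-N8 forms, and the methylene carbon has moved by one atom, from carbon to nitrogen. Then the ring. It is opened at two places, N8-O7 and C2-O3, and with both gone it separates into two fragments. One fragment is C2 with O7 and the carbonyl oxygen, which is carbon dioxide, `O=[C:2]=[O:7]`: O7-C2 rises to a double bond there. The other holds C5, bonded to both N8 and O3. With C4 on N8 this is the isocyanate `CC(C)c1ccc([CH2:4][N:8]=[C:5]=[O:3])cc1`: the carbon-nitrogen double bond is still in place, and C5-O3 rises to a double bond. The five-membered ring is gone, and a chain of three atoms on the methylene carbon stands in its place.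

All of this runs through one saddle point, with a minimum on each side. How high is that saddle point?

No structure was relaxed in a solvent: each number there rests on single points at the gas-phase geometries and is set against the gas phase; energies are electronic, at B3LYP-D3(BJ)/def2-SVP, the barrier counted from the minimum at the reactant end of the path; 0.5 kcal/mol or less counts as about the same. For this one step the calculation arrives at a barrier of 37.2 kcal/mol in the gas phase. Acetonitrile raises the barrier by 1.0 kcal/mol in the conductor-like model and raises it by 1.1 kcal/mol in SMD. Toluene raises the barrier by 0.6 kcal/mol in the conductor-like model and raises it by 0.7 kcal/mol in SMD. In the conductor-like model the barrier comes out about the same in acetonitrile and in toluene: 0.4 kcal/mol apart. By charge is meant the IAO charge. The labelled atoms as drawn are C2, C4, C5, O3, O7 and N8: at them C4-N8 forms, C4-C5, N8-O7 and C2-O3 break, and C5-O3 and O7-C2 each rise to a double bond. At the transition state the labelled atoms bear 0.35 e more charge, signs aside, than at the reactant end of the path. Of every 100 steps computed alike whose labelled atoms bear over 0.10 e more charge, signs aside, at the transition state, acetonitrile in the conductor-like model lowers the barrier in 62, leaves it about the same in 21 and raises it in 17: this step is one of the 17 with the higher barrier; in SMD acetonitrile raises this step's barrier.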